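Reading the groups at the reacting atoms off the drawing: `CCC(=O)[N-:1][N+:8](C)=[CH2:5].CO[C:9]#[C:3]C>>CCC(=O)[N:1]1[N:8](C)[CH2:5][C:9](OC)=[C:3]1C`. As drawn, from left to right, this step is a 1,3-dipolar cycloaddition of an azomethine imine to an alkyne. The left-hand molecule carries a propanoyl group on N1, and N1 has the formal negative charge. Its neighbour N8 has the formal positive charge, a methyl group and a double bond to C5, a methylene end with two hydrogens. The other molecule is an unsymmetrical alkyne: C9 carries a methoxy group through its oxygen, and C3 carries a methyl group. Two bonds form: C5-C9 forms between the methylene carbon and the methoxy-bearing alkyne carbon, and N1-C3 forms between the acylated nitrogen and the methyl-bearing alkyne carbon. C5-N8 drops to a single bond. C9-C3 drops to a double bond. The product has a five-membered ring made of N1, N8, C5, C9 and C3, with the propanoyl group on N1 and the methyl group on N8. In the product N1 and N8 carry no formal charge. A solvent model enters by single points alone, on the geometries optimised in the gas phase; the barriers told here are electronic energies, all at B3LYP-D3(BJ)/def2-SVP; a barrier is counted from the separated molecules. This step has a barrier of 9.3 kcal/mol in the gas phase and one of 10.9 kcal/mol in a conductor-like polarizable continuum model of toluene, a shift of +1.6 kcal/mol with the change of medium. In the class as counted, 187 steps, a median shift of +1.7 kcal/mol is found, and a span of +1.0 kcal/mol to +3.0 kcal/mol for eight of ten; this step, itself counted, lies within that span. As for a further step of this class, its barrier in the gas phase plus 1.7 kcal/mol stands for the one in the conductor-like model of toluene; the margin that goes with the estimate is 1.3 kcal/mol, the span's greatest distance from the median; such a margin leaves the continuum model's own error aside; the margin of this class is larger than half of its median shift (1.3 kcal/mol against 1.7 kcal/mol): in eight of ten counted steps the barrier shifts the same way, by +1.0 kcal/mol at one end and +3.0 kcal/mol at the other. Taking this step as the case, 9.3 kcal/mol plus 1.7 kcal/mol is 11.0 kcal/mol, and the calculation in the conductor-like model of toluene has 10.9 kcal/mol, so that 0.1 kcal/mol lies between the two, inside the margin; had nothing been added, 1.6 kcal/mol would lie between the two.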